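`C/[N:10]=[C:6](/C)[CH:9](N)[N:8](C)C>>C[N:10]1[C:6](C)([N:8](C)C)[CH:9]1N` is the first reaction, and `N/[CH:2]=[C:7](\O)[CH:12]=[O:1]>>N[CH2:2][C:7](O)=[C:12]=[O:1]` is the second reaction.

The first reaction starts from `C/[N:10]=[C:6](/C)[CH:9](N)[N:8](C)C`, an open chain that contains three nitrogen atoms. N10 carries a methyl group and is joined to C6 by a double bond, the mark of an imine. C6 carries a methyl group of its own and is bonded to C9. C9 holds one hydrogen, a primary amino group and the dimethylamino group whose nitrogen is N8.

Four bonds among these four atoms change. N8-C6 forms and C9-N8 breaks: the dimethylamino group gives up its place on one carbon and settles on the neighbouring carbon. C9-N10 forms, and the imine nitrogen thereby takes hold of the carbon that the dimethylamino group has left. C6-N10 drops to a single bond. At the saddle point the reacting atoms N8, C6, N10 and C9 form a ring of four atoms.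

The product `C[N:10]1[C:6](C)([N:8](C)C)[CH:9]1N` holds a ring of three atoms, one nitrogen and two carbons. Its members are N10, C6 and C9. C6 now has four single bonds: to its methyl group, to N8, to N10 and to C9. The primary amino group and the hydrogen remain on C9, and the methyl group remains on N10. The ring was absent at the start, and the carbon-nitrogen double bond is gone at the end.

Each barrier is counted from the minimum at the reactant end of the path; all stand at ωB97M-V/def2-TZVP on geometries from B3LYP-D3(BJ)/def2-SVP in the gas phase. A frequency calculation at B3LYP-D3(BJ)/def2-SVP gives the zero-point and thermal terms; the temperature is 298.15 K.

The first reaction's barrier in kcal/mol: electronic energy 66.9; with zero-point energy 64.0; enthalpy 63.8; free energy (harmonic, 1 atm) 64.6; free energy (low modes after Grimme, 1 M) 64.2.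

The second reaction starts from `N/[CH:2]=[C:7](\O)[CH:12]=[O:1]`, a chain of three carbon atoms. C12 is the carbon of an aldehyde group: it holds H12 and a double bond to O1. C7, in the middle, bears a hydroxyl group and is joined to C2 by a double bond. C2 holds one hydrogen and a primary amino group.

C12-H12 breaks and C2-H12 forms: the aldehyde hydrogen passes from one end of the carbon chain to the other. C7-C2 drops to a single bond, and C7-C12 rises to a double bond. At the saddle point H12, C12, C7 and C2 form a ring of four atoms, and O1 is the one labelled atom outside that ring.

In the product `N[CH2:2][C:7](O)=[C:12]=[O:1]`, C2 has become a methylene group that still carries the amino group. C12 is now free of hydrogen and is joined by double bonds to C7 on one side and to O1 on the other, the arrangement of a ketene. The hydroxyl group stays on C7. The molecule is an open chain at the start and at the end.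

The barrier of the second reaction, kind by kind, in kcal/mol: 70.3 (electronic energy), 66.4 (with zero-point energy), 66.4 (enthalpy), 66.4 (free energy, harmonic, 1 atm), 66.4 (free energy, low modes after Grimme, 1 M).

Moving the standard state from 1 atm to 1 M leaves both free-energy barriers as they are: in each reaction one species goes in and one saddle point comes out. What is left of the last step once the standard state is set aside, about -0.3 in the first reaction and about 0.0 kcal/mol in the second, is the low modes' treatment after Grimme.

Read off the two drawings, one or more of the bonds that form or break in the second reaction end at a hydrogen atom, in the first reaction none does; both start from one molecule and end as one.

The drawings are alike in several respects. Each reaction is an isomerisation, with every atom of the starting molecule present in the product. In each, something travels from one carbon to another, a double bond next to the receiving atom turns into a single bond, and a ring of four atoms appears at the saddle point.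

They part in what travels and where it ends. In the first reaction the traveller is a nitrogen atom with two methyl groups on it, and it goes to the adjacent carbon. In the second reaction the traveller is a single hydrogen atom, and it goes past the middle carbon to the far end of the chain. The first reaction closes a ring and uses up its one double bond. The second reaction closes none and has two double bonds on either side of the arrow, one of them in a new position. Nitrogen is the one element besides carbon and hydrogen in the first molecule, while the second molecule contains oxygen too.

The bonds to hydrogen can be counted off the drawings. In the first reactant four methyl groups give twelve, the amino group two and C9 one, fifteen altogether, and each of them sits on the same atom in the product. In the second reactant the amino group gives two, the hydroxyl group one, C2 one and C12 one, five altogether, and H12 is the one that changes its partner.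

For the shift of the dimethylamino group and the shift of the hydrogen, adding zero-point energy moves the second reaction's barrier by -3.9 and the first reaction's by -2.9 kcal/mol: the second reaction's step is the lower by 1.0 kcal/mol. Beside the tally of bonds to hydrogen, above 2,500 cm-1 the first reaction has fifteen modes in the reactant and fifteen at the saddle point, the second five and four; in both the first count equals the number of bonds to hydrogen atoms. In the calculation, the modes above 2,500 cm-1 move the first reaction's barrier by -0.4 and the second's by -4.3 kcal/mol: the second reaction's part is the lower by 3.9 kcal/mol; all other modes together move the first's by -2.5 and the second's by +0.4 kcal/mol. As in 79 of 100 pairs of this kind, the reaction with a hydrogen among the atoms whose bonds form or break has the lower zero-point step. The modes above 2,500 cm-1 are the stretches of the bonds to hydrogen; in the second reaction the one such bond that breaks has no stretch of that kind at the saddle point: it has become the motion over the barrier, which carries no zero-point energy: so the second reaction's barrier with zero-point energy falls.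

For the migration of the dimethylamino group, placed among its computed relatives, -2.9 kcal/mol is the first reaction's zero-point step; the 2,894 reactions from one molecule with no hydrogen among the atoms whose bonds form or break, whose changing bonds close a ring of four, have a median of -1.9, with the first tenth at -3.3 and the last at -0.8 kcal/mol: it lies between the two tenths. The transfer of the aldehyde hydrogen has relatives too: -3.9 kcal/mol is the second reaction's zero-point step; the 830 reactions from one molecule, where a hydrogen goes from carbon to carbon, have a median of -3.7, with the first tenth at -5.2 and the last at -2.7 kcal/mol: it lies between the two tenths.

Across the two rearrangements as computed, the second reaction's barrier is the higher in both: by 3.4 kcal/mol in electronic energy and by 2.2 kcal/mol in free energy (low modes after Grimme, 1 M), a gap narrower by 1.2 kcal/mol.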